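`CO[C:2]1=[C:5](F)[CH2:9][O:7][C:1](=O)[CH2:3]1>>CO[C:2]([C:5](F)=[CH2:9])=[CH2:3].O=[C:1]=[O:7]`

`CCC[C:5]1=[C:2](OC)[CH2:3][C:1](=O)[O:7][CH2:9]1>>CCC[C:5]([C:2](OC)=[CH2:3])=[CH2:9].O=[C:1]=[O:7]`

The two reactions drawn here belong to one class: read from left to right, each is a retro-hetero-Diels-Alder loss of carbon dioxide from a 3,6-dihydro-2-pyranone to a diene.

Same in both: the ring and its labels. Each reactant is a six-membered cyclic ester with one ring double bond. Going round the ring, C1 is the carbonyl carbon and O7 the ring oxygen; C9 is the methylene carbon on O7, and C3 the methylene carbon on C1. C2 and C5 are the two alkene carbons, joined to C3 and C9 respectively, and C2 carries a methoxy group in both members.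

Two bonds break in each reaction, C3-C1 and C9-O7, and the drawing shows no bond forming between atoms that start apart. C2-C5 drops to a single bond, while C3-C2, C5-C9 and O7-C1 each rise to a double bond. C1 leaves with its two oxygens as carbon dioxide. The chain C3, C2, C5, C9 remains as an open diene with the methoxy group still on C2.

The one group changed stands on C5: a fluorine atom in the fluoro member, a propyl chain in the propyl member. C5 is an alkene carbon whose two ring bonds both change order, and it sits next to C9, an atom that loses a bond.

A barrier means, for both members, the height above the reactant at its lowest located minimum; at 1.0 kcal/mol or less a gap counts as too close to call; the barriers are told in electronic energy, in the gas phase; no structure is optimised anew for either level: the geometries are those of B3LYP-D3(BJ)/def2-SVP.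

The barriers at B3LYP/def2-SVP are 34.6 kcal/mol for the fluoro member and 30.1 kcal/mol for the propyl member; between the two lies a gap of 4.5 kcal/mol, the propyl member being the lower.

The fluoro member comes to a barrier of 33.3 kcal/mol at B3LYP-D3(BJ)/def2-SVP, the propyl member to one of 29.4 kcal/mol, a gap of 3.9 kcal/mol with the propyl member as the lower.

Going from B3LYP/def2-SVP to B3LYP-D3(BJ)/def2-SVP, the barrier of the fluoro member moves by -1.3 kcal/mol, that of the propyl member by -0.7 kcal/mol; the propyl member's barrier less the fluoro member's makes a gap of -4.5 kcal/mol before the change and of -3.9 kcal/mol after, a move of 0.6 kcal/mol.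

Taking the counted pairs of the class together, 387 pairs of 306 reactions, a single barrier moves by a median of 0.9 kcal/mol, the gap of a pair by a median of 0.4 kcal/mol, signs left aside; eight of ten gaps keep within 1.0 kcal/mol; where the gap is called at B3LYP/def2-SVP, in 253 pairs, the order holds at B3LYP-D3(BJ)/def2-SVP in 236, turns in none and is too close to call in 17; this pair is among those counted.

With a further pair of the class in view, the gap at B3LYP/def2-SVP stands for the gap at B3LYP-D3(BJ)/def2-SVP, give or take 1.0 kcal/mol in eight cases of ten; a single barrier is another matter: its median move, 0.9 kcal/mol, is at least twice the gap's, 0.4 kcal/mol; these numbers are on the change of level alone, not on how true either level is.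

This pair's gap moves by 0.6 kcal/mol, within the 1.0 kcal/mol that eight of ten keep; the propyl member has the lower barrier at B3LYP/def2-SVP and at B3LYP-D3(BJ)/def2-SVP alike: the order holds.

How often such an estimate holds was counted on some computed cases of the class; for further cases it may hold less often.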